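What barrier and what transition state belong to this step: `C[S-:8].C[S@+:5](Cc1ccc(F)cc1)[CH3:6]>>C[S:8][CH3:6].C[S:5]Cc1ccc(F)cc1`?

The forecaster judged the leaving group excellent at first sight, because the positive charge on S5 would be discharged as C6-S5 broke. The step drawn here, read from left to right, is a bimolecular nucleophilic substitution at an onium salt by an anion. Partner A is `C[S-:8]`, which bears S8, and partner B is `C[S+:5]([CH3:6])Cc1ccc(F)cc1`, which bears S5 and C6.

Partner A carries its formal negative charge on S8. Partner B carries its formal positive charge on S5, and S5 is bonded to three carbons: the methyl carbon C6, a second methyl carbon and the benzylic carbon of a para-fluorobenzyl group. S8-C6 forms and C6-S5 breaks. On the right of the arrow both molecules are neutral. S8 now has two methyl groups, and S5 keeps its second methyl group and the benzylic carbon.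

The forecaster reasoned that the soft, polarizable anion should be well matched to a soft carbon-sulfur electrophile. A polar continuum should stabilise the ion pair somewhat relative to the transition state, and that would raise the barrier a little. The forecaster inferred its figure for the barrier above the ion-pair complex from these points. The forecaster argued that the transition state should be essentially symmetric in the two partial bonds, because sulfur would arrive as sulfur left. Both partial bonds should be stretched, with S8-C6 very slightly longer than C6-S5. The forecaster thought that a charged pair going over to two neutral molecules would nudge the transition state toward the reactants, but it concluded that the near-identity of nucleophile and leaving group would keep it central.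

Now to the calculation, and to the geometry. The path has a single stage. The optimised saddle point has a single imaginary frequency of 498i cm-1 and an angle S8-C6-S5 of 178° at the transition state.

What of the breaking bond? The path opens with a C6-S5 distance of 1.81 Å at the reactant end of the path. The saddle point has a C6-S5 distance of 2.22 Å at the transition state. The forecast of 2.35 Å for C6-S5 proved 0.13 Å too long, which counts as a hit.

What of the forming bond? At the saddle point the computed structure has an S8-C6 distance of 2.58 Å. The forecast of 2.40 Å for S8-C6 proved 0.18 Å too short. The path closes with an S8-C6 distance of 1.82 Å at the product end of the path.

Lengths are one measure and bond orders another. By bond order is meant the Wiberg bond order in the IAO basis, by charge the IAO charge, at B3LYP-D3(BJ)/ma-def2-SVP (with p functions on hydrogen). The saddle point carries an S8-C6 bond order of 0.39 at the transition state and a C6-S5 bond order of 0.55. By both length and bond order, the transition state is less symmetric in the two partial bonds than the forecaster expected.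

How far have the two bonds come? S8-C6 has made 37% of its change in bond order, and C6-S5 has made 45% of its change in bond order. On average the two forming and breaking bonds stand at 41% of their change in bond order. The blind forecast that the transition state would be central holds: this is a central transition state.

What do the orbitals of the two partners look like? In the computed orbitals, the gap from the HOMO of partner B to the LUMO of partner A at B3LYP-D3(BJ)/ma-def2-SVP (with p functions on hydrogen), 8.0 eV, is larger than the gap from the HOMO of partner A to the LUMO of partner B at B3LYP-D3(BJ)/ma-def2-SVP (with p functions on hydrogen), 3.6 eV. As to the charge passing between the two, partner A has given up 0.34 e of charge at the transition state.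

The energies remain. Energies are given in electronic energy at ωB97M-V/def2-TZVP//B3LYP-D3(BJ)/ma-def2-SVP (with p functions on hydrogen) in a conductor-like polarizable continuum model of acetonitrile and a barrier is counted from the complex of the two partners, unless something else is named; the geometries were optimised in that medium too.

What does it cost to bring each partner into its saddle-point shape? The electronic distortion energy of partner A at B3LYP-D3(BJ)/ma-def2-SVP (with p functions on hydrogen) in a conductor-like polarizable continuum model of acetonitrile, 0.1 kcal/mol, is smaller than that of partner B, 19.9 kcal/mol. Against this stands an electronic interaction energy of -11.8 kcal/mol between the two distorted partners at the transition state at B3LYP-D3(BJ)/ma-def2-SVP (with p functions on hydrogen) in a conductor-like polarizable continuum model of acetonitrile.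

What separates the two ends of the path? The calculation gives a reaction energy that comes to -29.2 kcal/mol between the minima at the two ends of the path, in electronic energy at ωB97M-V/def2-TZVP//B3LYP-D3(BJ)/ma-def2-SVP (with p functions on hydrogen) in a conductor-like polarizable continuum model of acetonitrile.

How high is the climb? A first reckoning comes to a barrier of 8.1 kcal/mol above the separated molecules, in electronic energy at B3LYP-D3(BJ)/ma-def2-SVP (with p functions on hydrogen) in a conductor-like polarizable continuum model of acetonitrile. The second reckoning comes to a barrier of 19.8 kcal/mol above the complex of the two partners, in electronic energy at ωB97M-V/def2-TZVP//B3LYP-D3(BJ)/ma-def2-SVP (with p functions on hydrogen) in a conductor-like polarizable continuum model of acetonitrile. The blind forecast of 13.0 kcal/mol for the barrier in electronic energy above the complex of the two partners at ωB97M-V/def2-TZVP//B3LYP-D3(BJ)/ma-def2-SVP (with p functions on hydrogen) in a conductor-like polarizable continuum model of acetonitrile proved 6.8 kcal/mol too low.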